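Which groups sit at the reacting atoms? In the nitrile oxide `CC[C:6]#[N+:7][O-:5]`, C6 carries an ethyl group, N7 bears a formal positive charge and O5 a formal negative charge. In the alkyne `COC[C:3]#[CH:9]`, C3 carries a methoxymethyl group, and C9, the terminal carbon, carries a hydrogen.

What is drawn from these two molecules? The reaction reads `CC[C:6]#[N+:7][O-:5].COC[C:3]#[CH:9]>>CC[c:6]1[n:7][o:5][cH:9][c:3]1COC`.

The step drawn here, read from left to right, is a 1,3-dipolar cycloaddition of a nitrile oxide to an alkyne.

What stands on the product side? One neutral molecule, the isoxazole `CC[c:6]1[n:7][o:5][cH:9][c:3]1COC`. Its ring has five atoms: three carbons, one nitrogen and one oxygen. The ethyl group and the methoxymethyl group stand on neighbouring ring carbons, C6 and C3, and the hydrogen on C9 stands next to the ring oxygen, O5.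

Which bonds are new? Two bonds form. C6-C3 joins the carbon of the nitrile oxide to the inner carbon of the alkyne, and O5-C9 joins the oxygen of the nitrile oxide to the terminal carbon.

Which bonds are gone? No link between two atoms breaks in the drawing. C6-N7 and C3-C9 are each drawn triple on the left and double in the ring on the right.

What becomes of the formal charges? N7 and O5 carry none on the product side.

The level is B3LYP-D3(BJ)/def2-SVP in the gas phase, for geometries and harmonic frequencies too; in this class two molecules become one; each reaction energy is the difference between the separate, relaxed molecules of the two sides: what the product side has, less what the reactant side has. The electronic reaction energy of this step, -83.1 kcal/mol, becomes -78.0 kcal/mol with zero-point energy: the correction amounts to +5.1 kcal/mol. The correction is a change in zero-point energy, the energy that every vibration keeps even at absolute zero: where two molecules join, part of their translation and rotation turns into new vibrations, which add to the product side's zero-point energy. Over 22,029 computed steps of every class in which two molecules become one (up to 28 non-hydrogen atoms), the correction has a median of +4.5 kcal/mol, and four in five lie between +3.4 kcal/mol and +5.6 kcal/mol; for a step whose class is not counted, that gives: electronic reaction energy plus 4.5 kcal/mol, margin 1.1 kcal/mol. That count is mostly of cycloadditions, though, and a whole class of any kind can lie outside its margin. Set apart as this class, 231 counted steps show a median correction of +4.7 kcal/mol, with +3.9 kcal/mol to +5.1 kcal/mol for four in five; the step told here stands at the upper end of that range. The finer rule puts the reaction energy with zero-point energy of a further step of the class at its electronic reaction energy plus 4.7 kcal/mol, margin 0.8 kcal/mol, that range's farthest reach from its median; a margin here is on the correction alone, not on the reaction energy's own accuracy. Worked on this step, the rule by the count of molecules gives -78.6 kcal/mol; computed: -78.0 kcal/mol; 0.6 kcal/mol apart, inside the count's margin of 1.1 kcal/mol. With the class known, -83.1 kcal/mol plus 4.7 kcal/mol comes to -78.4 kcal/mol, which leaves 0.4 kcal/mol to the computed -78.0 kcal/mol, inside the class's margin of 0.8 kcal/mol; here the class's rule comes nearer.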